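What happens to the atoms of this ketene and this aldehyde when they react?

Start from the drawing, and from the groups on and next to the atoms that react: `C[C:7](=[O:1])[C:8](c1ccccn1)=[C:4]=[O:10].C[CH:6]=[O:9]>>C[C:7]1=[C:8](c2ccccn2)[C:4](=[O:10])[O:9][C@H:6](C)[O:1]1`.

The step drawn here, read from left to right, is a [4+2] cycloaddition of an alpha-oxoketene with a carbonyl compound to a 1,3-dioxin-4-one.

On the left, C4 is the central carbon of the ketene unit, between C8 and O10. C8 bears two groups: a pyridine ring, joined through the ring carbon next to its nitrogen, and an acetyl group, whose carbonyl carbon is C7 and whose oxygen is O1. The second molecule is acetaldehyde, with C6 as its carbonyl carbon and O9 as its oxygen; C6 carries a methyl group and one hydrogen.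

On the right stands one molecule, with a new six-membered ring that holds two oxygen atoms. Two bonds form. O1-C6 is a new bond, from the acetyl oxygen to the aldehyde carbon. C4-O9 is the other new bond, from the aldehyde oxygen to the ketene carbon. No link between two atoms is gone on the product side. O1-C7 drops to a single bond, C6-O9 drops to a single bond, and C8-C4 drops to a single bond. C7-C8 rises to a double bond. C6 now stands between O1 and O9 and is a stereocentre, drawn with one configuration.

Both reaction energies are taken between the separate, relaxed molecules of the two sides, the reactant side's energy being taken off the product side's; geometries, harmonic frequencies and energies are all computed at B3LYP-D3(BJ)/def2-SVP in the gas phase; the class is one in which two molecules become one; each species counts as an ideal gas at 1 atm, 298.15 K.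

This step's reaction energy: -32.7 kcal/mol in electronic energy, -12.7 kcal/mol in free energy; the correction is +20.0 kcal/mol.

The entropy term alone comes to +16.1 kcal/mol: the product is one molecule where two moved and turned freely, and that motion is now vibration; beside the entropy term stands +3.9 kcal/mol of zero-point energy and thermal enthalpy.

Whatever the class, over 22,021 computed steps in which two molecules become one, the largest with 28 non-hydrogen atoms, the correction has a median of +18.1 kcal/mol, and four in five lie between +16.1 kcal/mol and +19.7 kcal/mol; where no class is known, add 18.1 kcal/mol to the electronic reaction energy and keep a margin of 2.0 kcal/mol. The margin is too narrow for some kinds of joining, though, whose correction is only about 15 kcal/mol.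

+19.7 kcal/mol is the median correction of 473 counted steps of this one class; four in five of them lie from +18.8 kcal/mol to +20.5 kcal/mol; the step told here stands inside that range.

Knowing the class sharpens the estimate: add 19.7 kcal/mol to the electronic reaction energy of a further step to reach the one in free energy, margin 0.9 kcal/mol, as far as that range reaches from the median; both margins are on the correction between the two kinds of energy, neither on the level's own error.

On this step the coarser rule gives -14.6 kcal/mol against -12.7 kcal/mol computed: 1.9 kcal/mol apart, inside the coarser rule's margin of 2.0 kcal/mol.

The class's rule yields -32.7 kcal/mol plus 19.7 kcal/mol, that is -13.0 kcal/mol, and leaves 0.3 kcal/mol to the computed -12.7 kcal/mol: inside the class's margin of 0.9 kcal/mol; here the class's rule comes nearer.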